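Question: which bonds does the step `[CH:7]#[N+:4][NH-:5].c1cncc([C:9]#[CH:1])c1>>c1cncc(-[c:9]2[nH:5][n:4][cH:7][cH:1]2)c1` make and break, and how is its reaction energy corrected?

Two bonds have to be made, C7-C1 and N5-C9, and the drawing shows none that breaks outright. Both run from one molecule to the other. As drawn, from left to right, this step is a 1,3-dipolar cycloaddition of a nitrile imine to an alkyne.

On the left stand two molecules. The molecule `[CH:7]#[N+:4][NH-:5]` is a chain of three heavy atoms: C7 at one end bears a hydrogen, N4 in the middle has a formal positive charge, and N5 at the other end bears a hydrogen and a formal negative charge. The molecule `[CH:1]#[C:9]c1cccnc1` is a pyridine ring with an ethynyl group, attached at a ring carbon one atom removed from the carbon next to the ring nitrogen. Of its two alkyne carbons, C9 bears the pyridine ring and C1 bears a hydrogen. On the right stands one molecule, `c1cncc(-[c:9]2[cH:1][cH:7][n:4][nH:5]2)c1`, a pyrazole carrying the pyridine ring at C9. The new bond C7-C1 links the carbon end of the chain to the terminal alkyne carbon, and the new bond N5-C9 links its nitrogen end to the alkyne carbon with the pyridine ring. A ring of five atoms closes: C7, N4, N5, C9 and C1. C7-N4, drawn triple on the left, drops to a double bond on the right, and so does C1-C9. The formal charges on N4 and N5 are gone from the drawing of the product.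

Throughout this class two molecules become one; both reaction energies are differences between the separate, relaxed molecules of the two sides, product side less reactant side; a single level serves throughout, B3LYP-D3(BJ)/def2-SVP in the gas phase, for geometries and harmonic frequencies too. A correction of +7.0 kcal/mol leads from this step's reaction energy of -110.3 kcal/mol in electronic energy to -103.3 kcal/mol with zero-point energy. Every vibration keeps some energy even at absolute zero, its zero-point energy; two molecules end as one, so free motion has turned into further vibrations, and the product side holds more zero-point energy. Over all 22,029 computed steps in which two molecules become one, whatever their class, none larger than 28 non-hydrogen atoms, the correction has a median of +4.5 kcal/mol, and four in five lie between +3.4 kcal/mol and +5.6 kcal/mol; a step of an unknown class can go by this: add 4.5 kcal/mol to its electronic reaction energy, give or take 1.1 kcal/mol. That count is mostly of cycloadditions, though, and a whole class of any kind can lie outside its margin. Set apart as this class, 384 counted steps show a median correction of +5.8 kcal/mol, with +5.3 kcal/mol to +7.0 kcal/mol for four in five; this step's own correction lies at the upper end of that range. For a further step of the class: add 5.8 kcal/mol to its electronic reaction energy to obtain the one with zero-point energy; margin 1.2 kcal/mol, as far as that range reaches from the median; the two margins come from how far the corrections scatter; the error of the level itself is in neither. Worked on this step, the rule by the count of molecules gives -105.8 kcal/mol; computed: -103.3 kcal/mol; 2.5 kcal/mol apart, outside the count's margin of 1.1 kcal/mol. With the class known, -110.3 kcal/mol plus 5.8 kcal/mol comes to -104.5 kcal/mol, which leaves 1.2 kcal/mol to the computed -103.3 kcal/mol, inside the class's margin of 1.2 kcal/mol; here the class's rule comes nearer.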